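At the reactant end of the path every bond of the starting molecule is still in place. That molecule is a five-membered ring made of one sulfur atom and four carbon atoms. As drawn, the reaction is `C[C@@:9]1(c2ccc(C(F)(F)F)cc2)[CH:2]=[CH:3][CH2:5][S:1]1(=O)=O>>C/[C:9](c1ccc(C(F)(F)F)cc1)=[CH:2]\[CH:3]=[CH2:5].O=[S:1]=O`. As drawn, from left to right, this step is a cheletropic loss of sulfur dioxide from a 3-sulfolene to a diene.

Start with the ring and go round it from sulfur. S1 is bonded to C9, C9 to C2, C2 to C3 by the one double bond of the ring, C3 to C5, and C5 back to S1. S1 also carries two oxygen atoms, each drawn with a double bond, and these stay on it throughout the step.

Now the groups at those atoms. C9 bears four different groups: S1, C2, a methyl group and a phenyl ring, and that phenyl ring has a trifluoromethyl group at the position opposite C9. This makes C9 the one stereocentre of the molecule, and it is drawn with a defined configuration. C5 is a methylene group, with two hydrogens beside its bonds to S1 and C3. C2 and C3 each carry one hydrogen. Nothing but hydrogen sits on C2, C3 and C5, which leaves C9 as the one substituted carbon among the four. The two carbons that hold S1 therefore differ: C9 bears the methyl group and the aryl ring, and C5 bears hydrogens alone.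

Next, the bonds. C9-S1 breaks. C5-S1 breaks. Those two bonds free the sulfur atom from the carbon framework. C9-C2 rises to a double bond. C3-C5 rises to a double bond. C2-C3 drops to a single bond. The four carbons stay joined in the sequence C9, C2, C3, C5, now as an open chain.

Two molecules stand at the product end. The diene `[CH2:5]=[CH:3]/[CH:2]=[C:9](\C)c1ccc(C(F)(F)F)cc1` has a methylene end at C5, and its other end is C9, still bearing the methyl group and the aryl ring. C9 is a stereocentre no longer, and the double bond at C9 is drawn with a defined geometry. The other product is `O=[S:1]=O`, which is S1 with its two oxygen atoms.

Energies are electronic, at B3LYP-D3(BJ)/def2-SVP in the gas phase, counted from the minimum at the reactant end of the path; how far a bond has come means the share made of its change in Wiberg bond order between the path's two ends. The step has a barrier of 18.0 kcal/mol and a reaction energy of -1.5 kcal/mol. At the saddle point C9-S1 measures 2.45 Å (bond order 0.25) and C5-S1 measures 2.28 Å (bond order 0.36). There the two breaking bonds have come 58% of their way on the mean; in its class, 408 steps computed alike, the median is 54% and eight of ten lie between 50% and 58%: this step lies at the upper edge of that span, within a point of its end. Halved at the median of their reaction energies, +1.1 kcal/mol, these steps show a median of 54% at the saddle points of the half with the lower reaction energies and of 55% in the other half: within a point of each other: in this class the two halves do not part; this step is of the half with the lower reaction energies. Its class beside two others computed alike, in the order of their median reaction energies; each gives that median and the median of how far the bonds have come at the saddle points: a 1,3-dipolar cycloaddition of a nitrile imine to an alkene, 273 steps: -56.0 kcal/mol, 23%; a loss of carbon dioxide from a beta-lactone ([2+2] cycloreversion to an alkene), 142 steps: -14.7 kcal/mol, 59%; this step's class, 408 steps: +1.1 kcal/mol, 54%. A next step of this step's class has 4 points to allow for around the class's median: eight of ten or more of its steps keep within that. With the geometries unchanged, a better level, ωB97M-V/def2-TZVP, gives this step a barrier of 32.5 kcal/mol and a reaction energy of +11.2 kcal/mol. In electronic energy the step is therefore uphill, not downhill. At ωB97M-V/def2-TZVP the median reaction energy for this step's class would be about +14 kcal/mol in place of +1.1 kcal/mol.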